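What could the forecaster see, and what not? It had the drawn structures, the list of bonds that change, the level of theory and the medium, and it had no number of the calculation. The step as drawn is `CC[C:3]([CH:8]=[CH2:4])=[CH2:9].CO/[CH:7]=[CH:5]/C#N>>CC[C:3]1=[CH:8][CH2:4][C@@H:7](OC)[C@H:5](C#N)[CH2:9]1`. As drawn, from left to right, this step is a Diels-Alder reaction. Partner A is `[CH2:4]=[CH:8][C:3](=[CH2:9])CC`, which bears C3, C4, C8 and C9, and partner B is `CO/[CH:7]=[CH:5]/C#N`, which bears C5 and C7.

What can anyone read off these drawings? C3 bears the ethyl group, C7 bears the methoxy group and C5 bears the cyano group. C3 is bonded to C8 and to C9, and C4 is bonded to C8. The two bonds C4-C7 and C9-C5 form. C8-C3 rises to a double bond. C4-C8 drops to a single bond, C3-C9 drops to a single bond and C7-C5 drops to a single bond. The product carries a six-membered ring, and C8-C3 is the one double bond in that ring. The drawings are silent on energy and on the saddle point. What has to be known, then? Three things: how high the barrier is, how long the two forming bonds are at the saddle point, and where on the path that point lies.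

The forecaster reasoned that the cyano group on C5 would pull electron density out of the double bond of partner B. It reasoned that the methoxy group on C7 would push density back in. That push should leave partner B less willing to accept electrons, and it should raise the barrier above that of an alkene with an acceptor alone. The forecaster expected the two forming bonds to differ in length. It expected C4-C7 to be the shorter one because C7 stood beta to the cyano group and was the natural site of attack. The forecaster reasoned that the cyano group would absorb the negative charge building at C5 as that bond formed, and that the methoxy group would accommodate positive character at C7. C9-C5 should be the longer one because C5 should be the less electrophilic carbon. The forecaster pictured a transition state roughly midway between reactants and product.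

Now to the calculation, and to the geometry of the saddle point. How long is the bond between C4 and C7 there? The optimised structure has C4-C7 at 2.11 Å at the transition state. The forecast of 2.15 Å for C4-C7 is 0.04 Å longer than the calculated value and counts as a hit. And the other forming bond? The same structure has C9-C5 at 2.31 Å. The forecast of 2.35 Å for C9-C5 is 0.04 Å longer than the calculated value and counts as a hit. What do these two bonds reach once the ring is closed? In the calculation the path closes with C4-C7 at 1.55 Å at the product end of the path and C9-C5 at 1.55 Å.

A length is one measure of a bond, and a second measure is needed. Bond orders are Wiberg bond orders in the IAO basis and charges are IAO charges, at B3LYP-D3(BJ)/def2-SVP. The computed structure carries C4-C7 with a bond order of 0.43 at the transition state and C9-C5 with a bond order of 0.34. Partner A shows C8-C3 with a bond order of 1.37, C4-C8 with a bond order of 1.44 and C3-C9 with a bond order of 1.48. Partner B shows C7-C5 with a bond order of 1.32. Where on the path does that place the saddle point? C4-C7 has made 44% of its change in bond order, and C9-C5 has made 35% of its change in bond order. The two forming bonds have made 39% of their change in bond order on average. The blind forecast that the transition state would be central does not hold: the saddle point is early. Does anything stand between the two ends of the path? Along the path the bonds change in one stage.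

What can the separate molecules say about their meeting? Their frontier orbitals are the place to look. Partner A has the HOMO of partner A at -6.4 eV at B3LYP-D3(BJ)/def2-SVP and the LUMO of partner A at -0.8 eV at B3LYP-D3(BJ)/def2-SVP. Partner B has the HOMO of partner B at -7.0 eV at B3LYP-D3(BJ)/def2-SVP and the LUMO of partner B at -1.0 eV at B3LYP-D3(BJ)/def2-SVP. The gap from the HOMO of partner A to the LUMO of partner B at B3LYP-D3(BJ)/def2-SVP, 5.5 eV, is smaller than the gap from the HOMO of partner B to the LUMO of partner A at B3LYP-D3(BJ)/def2-SVP, 6.2 eV.

The remaining question is the height of the climb, and a height means nothing until its footing is stated. What follows is electronic energy at PBE0-D3(BJ)/def2-SVP on geometries from B3LYP-D3(BJ)/def2-SVP in the gas phase, with each barrier counted from the separated molecules, wherever nothing else is named. What separates the two ends of the step? Between them lies a reaction energy of -48.9 kcal/mol at PBE0-D3(BJ)/def2-SVP//B3LYP-D3(BJ)/def2-SVP in the gas phase, in electronic energy, between the separate, relaxed molecules of the two sides. How much of the climb goes into bending the partners, and what comes back from their contact? The 23.1 kcal/mol of electronic energy to distort partner A, the 14.6 kcal/mol of electronic energy to distort partner B and the electronic interaction energy of -17.5 kcal/mol between them add up to the barrier of 20.2 kcal/mol in electronic energy above the separated molecules at B3LYP-D3(BJ)/def2-SVP in the gas phase. The electronic distortion energy of partner B at B3LYP-D3(BJ)/def2-SVP in the gas phase, 14.6 kcal/mol, is smaller than that of partner A, 23.1 kcal/mol. Does the height stay put when the method for the energy changes? Keeping the structures of the saddle point and of the minima on both sides as B3LYP-D3(BJ)/def2-SVP gave them, the barrier in electronic energy above the separated molecules in the gas phase is 20.2 kcal/mol at B3LYP-D3(BJ)/def2-SVP, 26.3 kcal/mol at ωB97M-V/def2-TZVP, 25.3 kcal/mol at ωB97X-D/6-311+G(d,p), 27.0 kcal/mol at ωB97X-D/def2-TZVP and 18.2 kcal/mol at PBE0-D3(BJ)/def2-SVP. The blind forecast of 22.0 kcal/mol for the barrier in electronic energy above the separated molecules at PBE0-D3(BJ)/def2-SVP//B3LYP-D3(BJ)/def2-SVP in the gas phase lies 3.8 kcal/mol over the calculated value. PBE0-D3(BJ)/def2-SVP puts this step's reaction energy too low: on the same geometries ωB97M-V/def2-TZVP gives -41.8 kcal/mol.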